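`C[S@@:5]([CH2:2][C:8](c1ncco1)=[CH2:7])=[O:4]`

Student: Where does the transition state of this step lie, and how high is the barrier?

Tutor: Start with the bonds that have to be made and broken: C7-O4 forms and C2-S5 breaks, in `C[S@@:5]([CH2:2][C:8](c1ncco1)=[CH2:7])=[O:4]>>C[S:5][O:4][CH2:7][C:8](c1ncco1)=[CH2:2]`.

The step drawn here, read from left to right, is a [2,3]-sigmatropic rearrangement of an allylic sulfoxide or selenoxide (the Mislow-Evans type).

Now read the drawing atom by atom. On the left, `[CH2:7]=[C:8]([CH2:2][S@:5](C)=[O:4])c1ncco1`, S5 carries a methyl group, O4 and C2. C2 is a methylene group joined to C8. C8 carries a five-membered ring holding nitrogen and oxygen, and it is double-bonded to C7, the methylene end of the alkene. On the right, `[CH2:2]=[C:8]([CH2:7][O:4][S:5]C)c1ncco1`, the chain runs from the methyl group through S5 and O4 to C7, then on to C8, and C2 has become the methylene end. The ring on C8 stays as drawn, and so does the methyl group on S5. In the drawing, C8-C2 rises to a double bond, C7-C8 drops to a single bond, and S5-O4 drops to a single bond. Count round from O4: S5, C2, C8, C7, and back to O4 across the new bond. At the transition state the reacting atoms form a ring of five atoms.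

We now walk the path from the reactant end. For the numbers, what follows is electronic energy at B3LYP-D3(BJ)/def2-SVP in the gas phase wherever nothing else is named, with each barrier counted from the minimum at the reactant end of the path. Also, the bond orders are of Wiberg's kind, in the IAO basis.

Look at C7-O4 and C2-S5: 1% into the stretch of the path in which the bonds change, the electronic energy at B3LYP-D3(BJ)/def2-SVP in the gas phase stands at 3.7 kcal/mol above the minimum at the reactant end of the path; C7-O4 is 2.83 Å long (bond order 0.04), C2-S5 is 1.94 Å long (0.76).

Now to your question: where does the transition state lie? The transition state lies at 56% of the stretch of the path in which the bonds change.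

And how do C7-O4 and C2-S5 stand at that point? 56% into the stretch of the path in which the bonds change, the electronic energy at B3LYP-D3(BJ)/def2-SVP in the gas phase stands at 14.2 kcal/mol above the minimum at the reactant end of the path; C7-O4 is 2.03 Å long (bond order 0.39), C2-S5 is 2.42 Å long (0.40).

The climb comes out as a 14.2 kcal/mol barrier in electronic energy above the minimum at the reactant end of the path at B3LYP-D3(BJ)/def2-SVP in the gas phase. Beside it stands a 26.4 kcal/mol barrier in electronic energy above the minimum at the reactant end of the path at ωB97M-V/def2-TZVP//B3LYP-D3(BJ)/def2-SVP in the gas phase.

How much of their change in bond order have C7-O4 and C2-S5 made there? The two forming and breaking bonds have made 46% of their change in bond order at the transition state, on average: by that measure (under 40% early, over 60% late) it is central; where it lies on the way, in per cent of the stretch, is another measure.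

Then turn to C7-O4 and C2-S5 once more: 76% into the stretch of the path in which the bonds change, the electronic energy at B3LYP-D3(BJ)/def2-SVP in the gas phase stands at 8.0 kcal/mol above the minimum at the reactant end of the path; C7-O4 is 1.65 Å long (bond order 0.75), C2-S5 is 2.59 Å long (0.18).

At 76% of that stretch the path is not yet at its end: the energy there lies 15.4 kcal/mol above the minimum at the product end of the path. The step comes with a -7.4 kcal/mol reaction energy in electronic energy between the minima at the two ends of the path at B3LYP-D3(BJ)/def2-SVP in the gas phase. A basis as small as def2-SVP describes oxidised sulfur poorly. On the same geometries the more reliable ωB97M-V/def2-TZVP gives this step a reaction energy of +3.6 kcal/mol. In electronic energy the step is therefore uphill, not downhill.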